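Look with me at which groups sit on and next to the reacting atoms in this reaction: `[CH2:1]=[S+:7][O-:8].C[C:4](C)=[CH:6]C(=O)C(F)(F)F>>C[C:4]1(C)[O:8][S:7][CH2:1][C@H:6]1C(=O)C(F)(F)F`. As drawn, from left to right, this step is a 1,3-dipolar cycloaddition of a sulfine (a thiocarbonyl oxide) to an alkene.

What sits on the alkene? C4 carries two methyl groups, and C6, its partner in the double bond, carries one hydrogen and the trifluoroacetyl group. And the sulfine? Its carbon, C1, is a methylene end doubly bonded to S7. S7 has the positive formal charge and holds O8, which has the negative one.

Now turn to the right-hand side, `C[C:4]1(C)[O:8][S:7][CH2:1][C@H:6]1C(=O)C(F)(F)F`. What is new there? C1-C6 is a new bond, joining the methylene end to the carbon that bears the trifluoroacetyl group. O8-C4 is the other new bond, joining the oxygen to the carbon that bears the two methyl groups. What is gone? As drawn, the two double bonds are gone: C1-S7 drops to a single bond, and C6-C4 drops to a single bond. The formal charges are gone as well. You can now trace a ring of five atoms: C4, O8, S7, C1 and C6. C6 is drawn with a defined configuration.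

All energies are electronic energies in the gas phase; both levels are run on one set of geometries, from B3LYP-D3(BJ)/def2-SVP; each reaction energy is taken between the separate, relaxed molecules of the two sides. This step's reaction energy reads -32.7 kcal/mol at B3LYP/def2-SVP and -41.5 kcal/mol at B3LYP-D3(BJ)/def2-SVP, a shift of -8.8 kcal/mol. Over 512 counted steps of this class, the median shift is -9.6 kcal/mol, with eight of ten between -11.6 kcal/mol and -7.4 kcal/mol; this step, one of those counted, lies inside that span. As to a further step of the class, take 9.6 kcal/mol off the value at B3LYP/def2-SVP, and the result estimates its reaction energy at B3LYP-D3(BJ)/def2-SVP, give or take 2.2 kcal/mol (how far the span above reaches from its median); the margin is on the shift between the two levels alone, not on how accurate either level is. For this step the rule yields -32.7 kcal/mol less 9.6 kcal/mol, that is -42.3 kcal/mol; at B3LYP-D3(BJ)/def2-SVP the calculation gives -41.5 kcal/mol; 0.8 kcal/mol apart, inside the margin. The def2-SVP basis is too small for the bonds of oxidised sulfur. With the geometries unchanged, a better level, ωB97M-V/def2-TZVP, gives this step a reaction energy of -34.0 kcal/mol.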